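`C1CC[CH:6]=[N+:8]([O-:7])C1.C1COC([C:9]#[N:5])O1`

The ring to keep in view has five atoms, C6, N8, O7, C9 and N5, and it closes in `C1CC[CH:6]=[N+:8]([O-:7])C1.C1COC([C:9]#[N:5])O1>>C1CC[C@H:6]2[N:8](C1)[O:7][C:9](C1OCCO1)=[N:5]2`. Two bonds form: C6-N5 and O7-C9. C6-N8 drops to a single bond, and N5-C9 is drawn triple on the left and double on the right. As drawn, from left to right, this step is a 1,3-dipolar cycloaddition of a nitrone to a cyano group. What is the barrier of this step? How many numbers can carry that name for one saddle point, and from where is each counted?

Convention for these notes: unless something else is named, an energy here is an electronic energy at ωB97M-V/def2-TZVP on geometries from B3LYP-D3(BJ)/def2-SVP in the gas phase and a barrier is counted from the separated molecules. Start on the bottom rung, the bare electronic energy: the calculation gives a barrier that comes to 4.0 kcal/mol in electronic energy above the separated molecules at ωB97M-V/def2-TZVP//B3LYP-D3(BJ)/def2-SVP in the gas phase. The next rung holds a barrier that comes to 5.6 kcal/mol in electronic energy with zero-point energy above the separated molecules at ωB97M-V/def2-TZVP//B3LYP-D3(BJ)/def2-SVP in the gas phase. Then comes a barrier that comes to 5.0 kcal/mol in enthalpy above the separated molecules at ωB97M-V/def2-TZVP//B3LYP-D3(BJ)/def2-SVP in the gas phase. The free-energy rung brings a barrier that comes to 18.7 kcal/mol in free energy (harmonic, 1 atm) above the separated molecules at ωB97M-V/def2-TZVP//B3LYP-D3(BJ)/def2-SVP in the gas phase.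

Now the soft vibrations. The treatment of low modes after Grimme places the entropy of each vibration between that of a harmonic oscillator and that of a free rotor, nearer the rotor the softer the vibration, and it leaves zero-point energy and enthalpy harmonic. This treatment gives a barrier that comes to 19.4 kcal/mol in free energy (low modes after Grimme, 1 atm) above the separated molecules at ωB97M-V/def2-TZVP//B3LYP-D3(BJ)/def2-SVP in the gas phase.

What does the standard state do? The harmonic count becomes a barrier that comes to 16.8 kcal/mol in free energy (harmonic, 1 M) above the separated molecules at ωB97M-V/def2-TZVP//B3LYP-D3(BJ)/def2-SVP in the gas phase. The low-mode count becomes a barrier that comes to 17.5 kcal/mol in free energy (low modes after Grimme, 1 M) above the separated molecules at ωB97M-V/def2-TZVP//B3LYP-D3(BJ)/def2-SVP in the gas phase.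

Everything so far starts from the separated molecules. The two partners also form a complex, the minimum at the reactant end of the path. From that complex, the saddle point stands at a barrier that comes to 13.7 kcal/mol in electronic energy above the complex of the two partners at ωB97M-V/def2-TZVP//B3LYP-D3(BJ)/def2-SVP in the gas phase. The low-mode free energy on the same zero is a barrier that comes to 16.4 kcal/mol in free energy (low modes after Grimme, 1 atm) above the complex of the two partners at ωB97M-V/def2-TZVP//B3LYP-D3(BJ)/def2-SVP in the gas phase. How far apart do the two zeros lie? Counted from the complex of the two partners the barrier in electronic energy at B3LYP-D3(BJ)/def2-SVP in the gas phase is 11.9 kcal/mol higher than counted from the separated molecules. Keep basis-set superposition in mind: with a double-zeta basis, partners that sit close use each other's basis functions, so the complex and the saddle point both come out a few kcal/mol too low relative to the separated molecules.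

Where does the step lead? It ends at `C1CC[N:8]2[O:7][C:9](C3OCCO3)=[N:5][C@H:6]2C1`, with the ring closed by C6-N5 and O7-C9. The step has a -22.0 kcal/mol reaction energy in electronic energy between the minima at the two ends of the path at ωB97M-V/def2-TZVP//B3LYP-D3(BJ)/def2-SVP in the gas phase. The step also has a -18.5 kcal/mol reaction energy in electronic energy between the minima at the two ends of the path at B3LYP-D3(BJ)/def2-SVP in the gas phase.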